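I read the groups off `C[CH:2]=[N+:1]=[N-:9].CC(=O)[C:4](C)=[CH2:3]>>CC(=O)[C@@:4]1(C)[N:9]=[N:1][C@H:2](C)[CH2:3]1` first. C2 carries a methyl group and one hydrogen. It is the carbon end of the diazo unit. C3 is a bare methylene end. C4 carries a methyl group and an acetyl group. C2-C3 forms. N9-C4 forms. C3-C4 drops to a single bond, and so does C2-N1. A ring of five atoms closes, with two adjacent nitrogens in it.

The step drawn here, read from left to right, is a 1,3-dipolar cycloaddition of a diazo compound to an alkene.

Now the height of the climb. One would expect the acetyl group to lower the empty orbital of the alkene. The methyl group on C2 should raise the filled orbital of the dipole. The forecaster reasoned that this pairing would be favorable. The substituents on C2 and C4 should cost something at the forming bonds. For the reaction energy, the forecaster reasoned that two pi bonds would be traded for two new sigma bonds. It expected a stable ring to result. The lost conjugation between carbonyl and alkene should take only slightly from the gain.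

I need real energies now. What follows is electronic energy at ωB97M-V/def2-TZVP on geometries from B3LYP-D3(BJ)/def2-SVP in the gas phase, with each barrier counted from the separated molecules, wherever nothing else is named.

The calculation gives a barrier that comes to 8.6 kcal/mol above the separated molecules, in electronic energy at ωB97M-V/def2-TZVP//B3LYP-D3(BJ)/def2-SVP in the gas phase. The blind forecast of 12.0 kcal/mol for the barrier in electronic energy above the separated molecules at ωB97M-V/def2-TZVP//B3LYP-D3(BJ)/def2-SVP in the gas phase was 3.4 kcal/mol too high.

Where do I start counting? The two partners also form a complex. From that complex, the climb comes out as a barrier that comes to 12.2 kcal/mol above the complex of the two partners, in electronic energy at ωB97M-V/def2-TZVP//B3LYP-D3(BJ)/def2-SVP in the gas phase.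

Now I look at the gap between the two zeros. Counted from the complex of the two partners the barrier in electronic energy at B3LYP-D3(BJ)/def2-SVP in the gas phase is 5.5 kcal/mol higher than counted from the separated molecules. One caution: in a basis of this size each partner borrows the other's basis functions once the two are close, which lowers the complex and the transition state by a few kcal/mol against the separated molecules (basis-set superposition).

I keep the geometries and change the method. The barrier in electronic energy above the separated molecules in the gas phase, always with the saddle point and the minima on both sides as optimised at B3LYP-D3(BJ)/def2-SVP, comes to 4.8 kcal/mol at B3LYP-D3(BJ)/def2-SVP, 11.5 kcal/mol at B3LYP/6-31G(d), 7.2 kcal/mol at B3LYP-D3(BJ)/def2-TZVP, 4.1 kcal/mol at PBE0-D3(BJ)/def2-SVP and 8.6 kcal/mol at ωB97M-V/def2-TZVP.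

I take the shifts one at a time. With B3LYP-D3(BJ)/def2-SVP as the reference, B3LYP/6-31G(d)//B3LYP-D3(BJ)/def2-SVP gives a barrier, counted from the separated molecules, that is 6.7 kcal/mol higher, in electronic energy in the gas phase. Next, with B3LYP-D3(BJ)/def2-SVP as the reference, B3LYP-D3(BJ)/def2-TZVP//B3LYP-D3(BJ)/def2-SVP gives a barrier, counted from the separated molecules, that is 2.4 kcal/mol higher, in electronic energy in the gas phase. Then, with B3LYP-D3(BJ)/def2-SVP as the reference, PBE0-D3(BJ)/def2-SVP//B3LYP-D3(BJ)/def2-SVP moves the barrier, counted from the separated molecules, by no more than 0.7 kcal/mol, in electronic energy in the gas phase: the two values count as about the same.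

The continuum media come last. The barrier, counted from the separated molecules, moves by 0.3 kcal/mol on the way from the gas phase into a conductor-like polarizable continuum model of acetonitrile, at B3LYP-D3(BJ)/def2-SVP, in electronic energy: the two values count as about the same, and the barrier, counted from the separated molecules, moves by 0.6 kcal/mol on the way from the gas phase into the SMD (solvation model based on density) continuum model of acetonitrile, at B3LYP-D3(BJ)/def2-SVP, in electronic energy: the two values count as about the same. I go on to the other solvent. The barrier, counted from the separated molecules, moves by 0.1 kcal/mol on the way from the gas phase into a conductor-like polarizable continuum model of toluene, at B3LYP-D3(BJ)/def2-SVP, in electronic energy: the two values count as about the same, and the barrier, counted from the separated molecules, moves by 0.2 kcal/mol on the way from the gas phase into the SMD (solvation model based on density) continuum model of toluene, at B3LYP-D3(BJ)/def2-SVP, in electronic energy: the two values count as about the same.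

Where does the step lead? The path closes with a -28.9 kcal/mol reaction energy between the minima at the two ends of the path, in electronic energy at B3LYP-D3(BJ)/def2-SVP in the gas phase. The step also shows a -37.1 kcal/mol reaction energy between the minima at the two ends of the path, in electronic energy at ωB97M-V/def2-TZVP//B3LYP-D3(BJ)/def2-SVP in the gas phase. The ring delivers a -40.7 kcal/mol reaction energy between the separate, relaxed molecules of the two sides, in electronic energy at ωB97M-V/def2-TZVP//B3LYP-D3(BJ)/def2-SVP in the gas phase. The blind forecast of -38.0 kcal/mol for the reaction energy in electronic energy between the separate, relaxed molecules of the two sides at ωB97M-V/def2-TZVP//B3LYP-D3(BJ)/def2-SVP in the gas phase was 2.7 kcal/mol too high.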